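In `C[C-:7]([CH:1]=[CH2:8])[N+:2]#[C:3]C>>C[C:7]1=[CH:1][CH2:8][C:3](C)=[N:2]1` one bond has to be made, C3-C8, and none has to be broken. Every connection of the reactant stands again in the product, and the remaining changes are changes of bond order. The step drawn here, read from left to right, is a 1,5-electrocyclisation of a C-vinyl nitrile ylide. The reactant is an open chain of five heavy atoms in the sequence C8, C1, C7, N2, C3, with a methyl group on C7 and a second methyl group on C3. C8 is a methylene end, double-bonded to C1, and C1 carries one hydrogen. C7 bears the formal negative charge and three substituents: its methyl group, C1 and N2. N2 bears the formal positive charge and is joined to C7 by a single bond and to C3 by a triple bond. C3 carries its methyl group and no hydrogen. The two ends of this chain, C8 and C3, are the atoms that meet. As C3-C8 forms, a five-membered ring closes, made up of C7, C1, C8, C3 and N2. C1-C8 drops to a single bond, and C7-C1 rises to a double bond. Between N2 and C3 the link is drawn as a triple bond in the reactant and as a double bond in the product. C7-N2 is drawn as a single bond on both sides. Reactant and product have the same atoms, and no hydrogen moves from one atom to another. The product is neutral, C8 is the one ring atom that carries no double bond, and C3 and C7 each keep a methyl group. Gas phase, electronic energies, barriers from the reactant at its lowest located minimum; the geometries come from B3LYP-D3(BJ)/def2-SVP. From M06-2X/def2-TZVP to ωB97M-V/def2-TZVP this step's barrier goes from 13.3 kcal/mol to 10.2 kcal/mol: by -3.1 kcal/mol. Eight of ten of the 39 steps of its class computed alike show a move between -3.2 kcal/mol and -2.6 kcal/mol, with a median of -2.8 kcal/mol: this step lies inside that span. For a next step of this class computed alike: add the class's median to the barrier at M06-2X/def2-TZVP and allow for 0.4 kcal/mol: in eight of ten or more of these steps the sum lay that near the barrier at ωB97M-V/def2-TZVP. On this step itself 13.3 kcal/mol with the median added gives 10.5 kcal/mol, 0.3 kcal/mol from the 10.2 kcal/mol at ωB97M-V/def2-TZVP: within that allowance; with nothing added the two barriers lie 3.1 kcal/mol apart; this step is itself among the 39 steps counted.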